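`O=[c:1]1[o:3][c:5](-c2ccccc2Cl)[n:2][s:7]1>>O=[C:1]=[O:3].Clc1ccccc1[C:5]#[N+:2][S-:7]`

`O=[c:1]1[o:3][c:5](-c2ccco2)[n:2][s:7]1>>O=[C:1]=[O:3].c1coc([C:5]#[N+:2][S-:7])c1`

As drawn, from left to right, either reaction is a loss of carbon dioxide from a 1,3,4-oxathiazol-2-one to a nitrile sulfide.

The 2-chlorophenyl member and the 2-furyl member start from the same five-membered ring, with the atoms in the sequence C1, O3, C5, N2, S7. C1 is the ring carbonyl carbon: it carries an exocyclic oxygen and is bonded to O3 and S7. C5 stands between O3 and N2, and N2 is bonded to S7. Two ring bonds break in each reaction, C5-O3 and S7-C1, and no new bond between separate atoms forms. The ring thereby opens into two fragments. C1 departs with O3 and the exocyclic oxygen, and C1-O3 rises to a double bond: this fragment is carbon dioxide, the same product for both members. The other fragment keeps the chain C5, N2, S7, with C5 and N2 joined by a triple bond, a formal positive charge on N2 and a formal negative charge on S7. The one group that is changed sits on C5, the atom at which C5-O3 breaks. In the 2-chlorophenyl member it is a benzene ring bearing chlorine on the carbon next to the one attached to C5; in the 2-furyl member it is a furan ring attached to C5 through the carbon next to its ring oxygen. Each group stays on C5 in the nitrile sulfide.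

For either member a barrier is the height above the reactant at its lowest located minimum; a gap is called only where it is larger than 1.0 kcal/mol; electronic energy and the gas phase hold for every barrier here; one set of geometries, from B3LYP-D3(BJ)/def2-SVP, serves both levels. The 2-chlorophenyl member comes to a barrier of 37.4 kcal/mol at M06-2X/def2-TZVP, the 2-furyl member to one of 42.3 kcal/mol; the gap is 4.9 kcal/mol, and the lower barrier is the 2-chlorophenyl member's. At ωB97M-V/def2-TZVP, the 2-chlorophenyl member has a barrier of 38.3 kcal/mol and the 2-furyl member one of 43.3 kcal/mol: the two lie 5.0 kcal/mol apart, and the 2-chlorophenyl member has the lower barrier. Set against M06-2X/def2-TZVP, ωB97M-V/def2-TZVP moves the 2-chlorophenyl member's barrier by +0.9 kcal/mol and the 2-furyl member's by +1.0 kcal/mol; the gap, the 2-furyl member's barrier less the 2-chlorophenyl member's, goes from +4.9 kcal/mol to +5.0 kcal/mol: a move of 0.1 kcal/mol. Over 189 counted pairs, made of 157 reactions of this class, a single barrier moves by a median of 1.1 kcal/mol, the gap of a pair by a median of 0.1 kcal/mol, signs left aside; eight of ten gaps keep within 0.3 kcal/mol; counted over the 97 pairs whose gap is called at M06-2X/def2-TZVP: the same order at ωB97M-V/def2-TZVP in 96, the other order in none, too close to call in 1; the count holds this pair too. Should a further pair of this class come up, the gap at ωB97M-V/def2-TZVP is estimated as the gap at M06-2X/def2-TZVP, plus or minus 0.3 kcal/mol in eight cases of ten; a single barrier is another matter: its median move, 1.1 kcal/mol, is at least twice the gap's, 0.1 kcal/mol; how true either level is lies outside these numbers. This pair's own move of the gap, 0.1 kcal/mol, lies within the 0.3 kcal/mol of eight in ten; the order of the two holds, with the 2-chlorophenyl member the lower at M06-2X/def2-TZVP as at ωB97M-V/def2-TZVP.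

How often such an estimate holds was counted on some computed cases of the class; for further cases it may hold less often.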